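I read the structures as drawn before anything else. The reactant is `CC(O)(C[CH:4]=[O:6])[C:8](=O)[CH3:1]`. C8 is a ketone carbon. It carries the methyl carbon C1 on one side and a quaternary carbon on the other. That quaternary carbon holds a methyl group, a hydroxyl group and a methylene. The methylene is bonded to C4, the aldehyde carbon, which is double-bonded to O6.

The product is `CC1(O)C[CH:4]([CH3:1])[O:6][C:8]1=O`. I compare the two drawings atom by atom. O6 is now bonded to C8, so C8-O6 forms. The methyl carbon sits on C4, so C4-C1 forms. C1-C8 breaks. C4-O6 drops to a single bond. I count the ring in the product: O6, C8, the quaternary carbon, the methylene, C4. Five members, with a carbonyl oxygen kept on C8. The reacting atoms themselves, C1, C4, O6 and C8, make a ring of four at the saddle point.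

What would one guess from the drawings alone? The forecaster reasoned that a lone pair on O6 should reach the ketone carbon well before the methyl group shifts. It thought that C8 would then turn tetrahedral and that C4 would take on cationic character, which should draw the methyl group over. The forecaster judged methyl a poor bridging group, so it expected the new carbon-carbon contact to be long and the new carbon-oxygen contact to be tight. It expected the carbon-oxygen bond to be the further along of the two. The forecaster argued that nothing in the gas phase would soften the developing polarity, so the barrier should be raised by that.

Now the picture at the saddle point. I want the three distances side by side, and the calculation gives C4-C1 at 2.01 Å and C8-O6 at 2.00 Å and C1-C8 at 2.10 Å at the transition state. On the carbon-carbon contact: the forecast of 2.20 Å for C4-C1 came out 0.19 Å too long. On the carbon-oxygen contact: the forecast of 1.75 Å for C8-O6 came out 0.25 Å too short.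

Distances alone do not tell me each bond's share of change. I need bond orders, and a convention comes with them: bond orders are Wiberg bond orders in the IAO basis and charges are IAO charges, at B3LYP-D3(BJ)/def2-SVP on the data set's geometries. The calculation gives a bond order of 0.46 for C4-C1 at the transition state and a bond order of 0.30 for C8-O6. For the bond to the departing methyl I find a bond order of 0.34 for C1-C8. The former aldehyde bond shows a bond order of 1.34 for C4-O6. On how far each forming bond has come: C4-C1 stands at 45% of its change in bond order, and C8-O6 stands at 26% of its change in bond order. On the breaking bond: C1-C8 stands at 66% of its change in bond order. On the two forming bonds: the blind forecast that C8-O6 would be further along than C4-C1 at the transition state does not hold: at the transition state, C8-O6 is less advanced than C4-C1. And against both of them: C1-C8 is further along than C4-C1 at the transition state, and at the transition state, C1-C8 is further along than C8-O6.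

Where does the methyl carbon stand electronically while it sits between two carbons? The calculation puts -0.55 e on C1 at the transition state, next to 0.45 e on C8. On the whole picture: on average the three forming and breaking bonds stand at 46% of their change in bond order, and the saddle point is central.

Now I can ask how high. One convention for the energies: what follows is electronic energy at B3LYP-D3/TZVP in the gas phase wherever nothing else is named, with each barrier counted from the reactant as the data set optimised it on its own. Bond orders and charges are ours, at B3LYP-D3(BJ)/def2-SVP on the geometries of the RGD1 data set; the energies are that set's own, at B3LYP-D3/TZVP; the set assigned the saddle point to this reaction with a trained classifier, and it reports no path followed from it at a DFT level. The calculation gives a 76.1 kcal/mol barrier in electronic energy at B3LYP-D3/TZVP in the gas phase (above the reactant as the data set optimised it on its own). On that height: the blind forecast of 45.0 kcal/mol for the barrier in electronic energy at B3LYP-D3/TZVP in the gas phase (above the reactant as the data set optimised it on its own) came out 31.1 kcal/mol too low. How do the two sides compare? The calculation gives a reaction energy in electronic energy at B3LYP-D3/TZVP in the gas phase (between the molecules of the two sides, each as the data set optimised it on its own) that comes to -9.1 kcal/mol. For the way back, ring opening with the methyl returned to C8, it gives an 85.2 kcal/mol reverse barrier in electronic energy at B3LYP-D3/TZVP in the gas phase (above the product as the data set optimised it on its own).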